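`Fc1ccc([C:2]#[N+:3][CH2-:6])cc1.COCC[C:1]#[CH:7]>>COCC[C:1]1=[CH:7][CH2:6][N:3]=[C:2]1c1ccc(F)cc1`

`Fc1ccc([C:2]#[N+:3][CH2-:6])cc1.c1coc(C[C:1]#[CH:7])n1>>Fc1ccc([C:2]2=[N:3][CH2:6][CH:7]=[C:1]2Cc2ncco2)cc1`

Taken from left to right as drawn, the one reaction is a 1,3-dipolar cycloaddition of a nitrile ylide to an alkyne and so is the other.

The methoxymethyl member and the oxazol-2-yl member start from one and the same nitrile ylide: a para-fluorophenyl ring stands on C2, C2 is triply bonded to N3, which bears a formal positive charge, and N3 is bonded to the methylene carbon C6, which bears a formal negative charge. The partner on the left-hand side is, in both members, a terminal alkyne: C1 is triply bonded to C7, C7 carries a hydrogen, and C1 carries a methylene carbon. On the right-hand side of each reaction stands one neutral molecule with a five-membered ring made of C1, C7, C6, N3 and C2. That side has two bonds that the left-hand side lacks: the new bond C2-C1 and the new bond C6-C7. No bond is gone altogether. C1-C7 is drawn double on the right-hand side, the carbon-nitrogen triple bond of the ylide is drawn double there, and the formal charges are gone. The one group that is changed stands on the methylene carbon attached to C1: a methoxymethyl group in the methoxymethyl member, and in the oxazol-2-yl member an oxazol-2-yl group, bonded through its ring carbon between oxygen and nitrogen. That methylene carbon lies between the group and C1 on both sides of each reaction, so the group stands on no atom whose bonds change, but on a neighbour of one.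

The same structures, those optimised in the gas phase, are used in both media; the four reaction energies are electronic energies, computed at B3LYP-D3(BJ)/def2-SVP; a reaction energy is, for both members, the difference between the separate, relaxed molecules of the two sides, left-hand side subtracted from right-hand side; which member has the lower, that is the more negative, reaction energy is said only for differences above 1.0 kcal/mol. For the reaction energy in the gas phase the calculation returns -90.5 kcal/mol for the methoxymethyl member and -94.1 kcal/mol for the oxazol-2-yl member; the two differ by 3.6 kcal/mol, with the oxazol-2-yl member the lower. The reaction energies in a conductor-like polarizable continuum model of toluene are -90.1 kcal/mol (the methoxymethyl member) and -93.6 kcal/mol (the oxazol-2-yl member): the oxazol-2-yl member is lower in reaction energy by 3.5 kcal/mol. Run the oxazol-2-yl member's reaction forwards and the methoxymethyl member's backwards, on paper: the energy of that exchange is the oxazol-2-yl member's reaction energy less the methoxymethyl member's. The methoxymethyl member's reaction energy shifts by +0.4 kcal/mol between the gas phase and the conductor-like model of toluene; the oxazol-2-yl member's shifts by +0.5 kcal/mol; that takes the difference from -3.6 kcal/mol to -3.5 kcal/mol: a change of 0.1 kcal/mol. From 187 reactions of this class 175 pairs were formed and counted: this change of medium shifts a reaction energy by 0.6 kcal/mol and the difference within a pair by 0.2 kcal/mol, median sizes; in eight pairs out of ten the difference changes by at most 0.3 kcal/mol; ranking is possible in the gas phase for 99 pairs: in the conductor-like model of toluene the ranking comes out the same in 93, opposite in none, too close to call in 6; this pair is part of that count. For one more pair from the class, no correction is applied: the difference in the gas phase is taken over in the conductor-like model of toluene, and eight times out of ten that misses by 0.3 kcal/mol or less; of the 99 ranked pairs the ranking survives in 93; for a single reaction energy the median shift is 0.6 kcal/mol, two times the difference's 0.2 kcal/mol or more; the 0.3 kcal/mol reflects how the differences scatter, not how accurate the continuum model is. This pair: a change of 0.1 kcal/mol in the difference, within the 0.3 kcal/mol that covers eight pairs in ten; the oxazol-2-yl member stays the lower member, in the gas phase and in the conductor-like model of toluene.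

How often such an estimate holds was counted on some computed cases of the class; for further cases it may hold less often.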